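Which groups sit on the reacting atoms of `C[c:4]1[c:8](O)o[cH:2][cH:5]1>>C[C:4]1=[CH:5][C@@H:2]2O[C@@:8]21O`? The reactant is a furan ring. C8, bonded to the ring oxygen, carries a hydroxyl group, and its neighbour C4 carries a methyl group. C2, on the other side of the ring oxygen, carries one hydrogen, and so does C5, which stands between C2 and C4.

A carbon-carbon bond forms, an aromatic carbon-carbon bond becomes a double bond, two aromatic carbon-carbon bonds become single bonds and two aromatic carbon-oxygen bonds become single bonds: this step and the other members of its class, steps that start from one molecule, taken from a public data set and computed anew, share this pattern of bonds. Of a structure only the changing bonds, and which of them have an atom in common, decide on membership; 10 non-hydrogen atoms is the largest member's size.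

Which bonds change between these atoms? With its bonds drawn alternating, the ring has double bonds at C8-C4 and C2-C5 and a single bond at C4-C5. The new bond C8-C2 forms between the two carbons that flank the ring oxygen. C8-C4 drops to a single bond, C2-C5 drops to a single bond, and C4-C5 rises to a double bond.

What is new in the product? Two fused rings share the new bond: a three-membered ring of C2, C8 and the oxygen, and a four-membered ring of C2, C8, C4 and C5. C8 is now a saturated carbon bearing the hydroxyl group and the oxygen, C2 is a saturated carbon bearing hydrogen and the oxygen, and the methyl group stands on the alkene carbon C4.

Electronic energies in the gas phase, barriers from the minimum at the reactant end of the path; both levels on geometries from B3LYP-D3(BJ)/def2-SVP.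

-2.3 kcal/mol: by so much this step's barrier moves from B3LYP-D3(BJ)/def2-SVP, 94.3 kcal/mol, to ωB97M-V/def2-TZVP, 92.0 kcal/mol. In its class, 61 steps computed alike, the same change comes to -2.3 kcal/mol in the median and to between -3.2 kcal/mol and -1.2 kcal/mol in eight of ten: this step lies inside that span. What carries over to a next step computed alike is the barrier at B3LYP-D3(BJ)/def2-SVP plus the class's median, with an allowance of 1.1 kcal/mol, as an estimate of the barrier at ωB97M-V/def2-TZVP: eight of ten or more of the counted steps lay inside. Taken as it is, this step's barrier at B3LYP-D3(BJ)/def2-SVP misses the one at ωB97M-V/def2-TZVP by 2.3 kcal/mol; once the median is added the distance is 0.0 kcal/mol (the sum: 92.0 kcal/mol): within the allowance. This step belongs to the 61 steps counted.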